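We begin with the bonds that form and break, and we put the whole step on the board: `[CoH:1]<-1(<-[CH2:3]=[CH:4]1c1[nH]c(c2c(CC)nn(c2n1)-c1c(Cl)cc(Cl)cc1Cl)=O)(<-[C-]#[O+])(<-[C-]#[O+])<-[C-:5]#[O+]>>[Co:1]([CH2:3][CH2:4]c1nc2c(c([nH]1)=O)c(CC)nn2-c1c(Cl)cc(Cl)cc1Cl)(<-[C-:5]#[O+])(<-[C-]#[O+])<-[C-]#[O+]`. C4-H1 forms, and Co1-H1 and Co1-C4 pass into an agostic contact. What happens here is a hydride shift from cobalt to the inner carbon of a bound alkene.

Let us read the drawing. Co1 carries H1 and holds the alkene carbons C3 and C4 in one side-on grip. In the starting complex Co1 carries three carbon monoxide ligands. C4 bears a pyrimidinone fused to a pyrazole, and that pyrazole carries an ethyl group and a trichlorophenyl group. H1 is the atom that travels, from Co1 to C4, the C3-C4 double bond becomes a single bond, and C3 ends up singly bonded to Co1.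

The drawing leaves several things open, and we write them up as questions. What spin do we assign to the complex? The complex was taken as a singlet throughout. Does Co1 let go of H1 and C4 at the end? The drawing leaves it out, but at the end H1 and C4 are still held by Co1, an agostic contact. How does the alkene sit against the metal-hydrogen bond on its way? The alkene starts turned across the bond from Co1 to H1 and has not fully lined up at the transition state. Where does the carbonyl carbon C5 go? At the start C5 stands opposite H1 on Co1, and at the end it stands beside H1. Which other forms and groups enter our picture? Forms with the ligands rearranged were not computed. No other reactive group of the molecule was tried.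

Both geometries and energies were taken from a neural network potential named OrbMol v2; OrbMol v2 was fitted to ωB97M-V/def2-TZVPD, and a small network taught at that level on similar steps corrected geometries and energies alike.

We now walk through the shape at each point, and we follow the travelling hydrogen first. Co1-H1 is 1.50 Å at the top of the barrier, against 1.46 Å in the starting form and 1.77 Å in the final form. At the top of the barrier C4-H1 is 1.59 Å, in the final form 1.16 Å. Then we turn to the carbon framework and its hold on the metal. Co1-C4 is 2.07 Å at the top of the barrier, against 2.06 Å in the starting form and 2.23 Å in the final form. In the starting form C4-C3 is 1.40 Å, at the top of the barrier 1.42 Å, in the final form 1.51 Å. At the top of the barrier Co1-C3 is 2.03 Å, in the final form 1.95 Å. The carbonyl ligand gets a look too. In the starting form Co1-C5 is 1.86 Å, at the top of the barrier 1.80 Å, in the final form 1.79 Å. Angles complete the picture of the saddle point. The angle C3-Co1-H1 is 84° at the top of the barrier. The angle Co1-H1-C4 measures 84° at the top of the barrier.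

Now we come to the energies.

The zero is the first minimum, with gas-phase electronic energy.

From there we read a climb of 12.2 kcal/mol to the saddle point.

The barrier is that of a single initial conformer.

The second minimum sits 3.8 kcal/mol above the first. On the board beside it we write a return barrier of 8.4 kcal/mol. The electronic energies include no zero-point energy, while a hydrogen moves in this step. The calculation did not choose which carbon ends on cobalt; the drawing set it.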